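`COC(=O)C[N+:4](=[CH2:3])[O-:2].COC(=O)O[CH:5]=[CH2:9]`

We have two bonds to make on this board, C3-C9 and O2-C5, and the reaction as drawn is `COC(=O)C[N+:4](=[CH2:3])[O-:2].COC(=O)O[CH:5]=[CH2:9]>>COC(=O)C[N:4]1[CH2:3][CH2:9][C@@H:5](OC(=O)OC)[O:2]1`.

As drawn, from left to right, this step is a 1,3-dipolar cycloaddition of a nitrone to an alkene.

Let us read the left side slowly. In the nitrone, C3 is a methylene end joined by a double bond to N4. N4 bears the formal positive charge, and O2, bonded to N4, bears the formal negative charge. N4 also carries a methylene group that leads on to a methyl ester. In the alkene, C5 and C9 share the double bond. C9 is the bare methylene end, and C5 holds one hydrogen and the methoxycarbonyloxy group.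

Now the right side. C3-N4 drops to a single bond, and C9-C5 drops to a single bond. The methoxycarbonyloxy group stays on C5, and the ester chain stays on N4. Let us trace the new skeleton with a finger: from N4 through C3, C9, C5 and O2, and back to N4. The product is a ring of five atoms, with a nitrogen and an oxygen side by side, and the formal charges of the left side are gone. The path we follow is the exo one.

The drawing takes us this far, and from here on we turn to the calculation. One convention for all that comes next: here the level is B3LYP-D3(BJ)/def2-SVP in the gas phase, energies are told in electronic energy and a barrier is measured from the complex of the two partners, save where something else is named. Likewise, the bond orders are of Wiberg's kind, in the IAO basis and the charges are IAO charges.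

Where does the transition state lie? The transition state lies at 43% of the stretch of the path in which the bonds change.

At that spot we watch C3-C9 and O2-C5: how long are they, and what is the energy there? Once 43% of the stretch of the path in which the bonds change lies behind, the electronic energy at B3LYP-D3(BJ)/def2-SVP in the gas phase has come to 11.6 kcal/mol above the complex of the two partners; C3-C9 measures 2.17 Å (bond order 0.39), O2-C5 measures 2.14 Å (0.31).

How high is the climb? We have a barrier of 11.6 kcal/mol in electronic energy above the complex of the two partners at B3LYP-D3(BJ)/def2-SVP in the gas phase. Beside it stands a barrier of 15.1 kcal/mol in electronic energy above the complex of the two partners at ωB97M-V/def2-TZVP//B3LYP-D3(BJ)/def2-SVP in the gas phase.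

How far have the bond changes come at the transition state? Judged by how far the bond changes have come at the transition state, 35% on average (under 40% early, over 60% late), the transition state is early; the per cent of the stretch says where it lies on the way, which is another measure.

The path runs in one stage.

Where do C3-C9 and O2-C5 stand at the close of the stretch we are following? Once 100% of the stretch of the path in which the bonds change lies behind, the electronic energy at B3LYP-D3(BJ)/def2-SVP in the gas phase has come to 25.7 kcal/mol below the complex of the two partners; C3-C9 measures 1.56 Å (bond order 0.98), O2-C5 measures 1.53 Å (0.88).

The path goes on beyond the point at 100% of that stretch: the energy there is still 4.1 kcal/mol above the minimum at the product end of the path. The calculation assigns the step a reaction energy of -29.8 kcal/mol in electronic energy between the minima at the two ends of the path at B3LYP-D3(BJ)/def2-SVP in the gas phase.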